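Read from its boron end, the reactant `CB(C)CC(=O)c1cc(F)cc(F)c1` has a dimethylboryl group standing on a methylene carbon, and that methylene carbon stands next to a ketone carbonyl that bears a difluorophenyl ring. The labelled reaction is `C[B:1](C)[CH2:2][C:3](c1cc(F)cc(F)c1)=[O:9]>>C[B:1](C)[O:9][C:3](c1cc(F)cc(F)c1)=[CH2:2]`. As drawn, from left to right, this step is a 1,3-shift of boron from carbon to oxygen in an alpha-boryl ketone.

In the labelled reactant, B1 carries three carbon substituents, the two methyl groups and C2, and has no bond to oxygen. C2 is a methylene carbon with two hydrogens, bonded to B1 on one side and to C3 on the other. C3 is the carbonyl carbon: it holds O9 by a double bond, and C2 and the aryl ring by single bonds. O9 is terminal, bonded to C3 alone. The aryl ring carries its two fluorine atoms meta to C3, with one ring carbon bearing hydrogen between them; neither fluorine stands on a reacting atom. In the drawing of the reactant, C2 and C3 lie between B1 and O9. Four atoms take part, B1, C2, C3 and O9, and four bonds among them change. B1-O9 forms. B1-C2 breaks. C2-C3 rises to a double bond, and C3-O9 drops to a single bond. In the product `[CH2:2]=[C:3]([O:9][B:1](C)C)c1cc(F)cc(F)c1`, B1 bears its two methyl groups and O9, and C3 carries a terminal methylene group. No atom enters or leaves, so the product is an isomer of the reactant.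

Gas phase, electronic energies, barriers from the reactant at its lowest located minimum; the geometries come from B3LYP-D3(BJ)/def2-SVP. 10.1 kcal/mol at B3LYP-D3(BJ)/def2-SVP, 11.7 kcal/mol at B3LYP-D3(BJ)/def2-TZVP: this step's barrier moves by +1.6 kcal/mol between the two. The 50 steps of its class computed alike show +1.4 kcal/mol in the median for that change, eight of ten between +0.7 kcal/mol and +1.7 kcal/mol: this step lies inside that span. A next step of this class computed alike: its barrier at B3LYP-D3(BJ)/def2-SVP plus the class's median, give or take 0.7 kcal/mol, is what to expect at B3LYP-D3(BJ)/def2-TZVP: it held in eight of ten or more of these steps. This step's own sum, 11.5 kcal/mol, misses its barrier at B3LYP-D3(BJ)/def2-TZVP by 0.2 kcal/mol: within the allowance; taken as it is, the barrier at B3LYP-D3(BJ)/def2-SVP misses that at B3LYP-D3(BJ)/def2-TZVP by 1.6 kcal/mol; this step is one of the 50 steps counted.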